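`COCC1(C)CC[C:5](=[O+:4][O-:7])CC1`

The reactant as drawn is built on a six-membered carbon ring. One ring carbon, C5, has two ring methylene groups as neighbours and carries no hydrogen. C5 is double-bonded to O4, which bears a formal positive charge and is singly bonded to O7, which bears a formal negative charge. The ring carbon opposite C5 carries a methyl group and a methoxymethyl group. The reaction as drawn is `COCC1(C)CC[C:5](=[O+:4][O-:7])CC1>>COCC1(C)CC[C:5]2(CC1)[O:4][O:7]2`. As drawn, from left to right, this step is a closure of a carbonyl oxide to a dioxirane. The new bond is C5-O7. In the same step C5-O4 drops to a single bond. The drawn product holds a three-membered ring of one carbon and two oxygen atoms, and its formal charges are gone.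

What is open can be put as questions. How close has O7 come to C5 at the saddle point, and how much double-bond character remains between C5 and O4? What happens to the charge at the two ends of the closing bond? How high is the climb, and where does the step end?

The charges are IAO charges and the bond orders are of Wiberg's kind, in the IAO basis, at B3LYP-D3(BJ)/def2-SVP. The optimised saddle point, with a single imaginary frequency of 463i cm-1, has C5-O7 measuring 1.99 Å at the transition state, against C5-O7 measuring 1.39 Å at the product end of the path. In bond order the same structure shows C5-O7 with a bond order of 0.38 at the transition state and C5-O4 with a bond order of 1.33. C5-O7 stands at 12% of its change in bond order, and this is an early transition state. As for the course of the path, along the path the bonds change in one stage. At the carbon end of the closing bond the calculation has a charge of 0.30 e on C5 at the reactant end of the path, then a charge of 0.43 e on C5 at the transition state. At the oxygen end stand a charge of -0.47 e on O7 at the reactant end of the path, then a charge of -0.44 e on O7 at the transition state.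

That leaves the energy of the path. Unless the sentence names something else, read every energy as electronic energy at ωB97M-V/def2-TZVP on geometries from B3LYP-D3(BJ)/def2-SVP in the gas phase and every barrier as measured from the minimum at the reactant end of the path. To reach the saddle point, the reactant has to pass a 19.5 kcal/mol barrier in electronic energy above the minimum at the reactant end of the path at ωB97M-V/def2-TZVP//B3LYP-D3(BJ)/def2-SVP in the gas phase. The step ends with a reaction energy of -24.9 kcal/mol in electronic energy between the minima at the two ends of the path at ωB97M-V/def2-TZVP//B3LYP-D3(BJ)/def2-SVP in the gas phase.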